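In `[CH4:2].C=NC(=O)[N:8]=[C:4]=O>>C=NC(=O)[NH:8][C:4](=O)[CH3:2]`, the bonds to be made are C2-C4 and N8-H2, and the bond to be broken is C2-H2. The steps of one class all share one pattern of changing bonds between the same elements; in this step a carbon-carbon bond forms, a hydrogen-nitrogen bond forms, a carbon-hydrogen bond breaks and a carbon-nitrogen double bond becomes a single bond; the members are steps that start from two molecules, taken from a public data set and computed anew. The sorting looks at the changing bonds and at which of them share an atom, at nothing beyond in the molecules; the members hold up to 10 non-hydrogen atoms. One reactant is methane, whose carbon C2 bears four hydrogens, H2 among them, and nothing else. The other is an isocyanate whose nitrogen is N8. N8 is double-bonded to C4 and single-bonded to a carbonyl carbon, and it carries no hydrogen. C4 stands between N8 and an oxygen, double-bonded to each, and has no third neighbour. The carbonyl carbon on N8 bears its own oxygen and an imine nitrogen, and that nitrogen is double-bonded to a methylene end. In the step, C2-H2 breaks, H2 is taken up by N8 in the new N-H bond, C2 is taken up by C4 in the new bond C2-C4, and N8-C4 drops to a single bond. C2, H2, N8 and C4 form a ring of four atoms at the saddle point. The product `C=NC(=O)[NH:8][C:4]([CH3:2])=O` carries a methyl group on C4, now the carbon of an acetyl group, and N8 now bears the former H2 between two carbonyl groups. Measured from the separated molecules, the two barriers share one level, B3LYP-D3(BJ)/def2-SVP, which also gave geometries and harmonic frequencies; each gas counts as ideal, 1 atm, 298.15 K; in this class two molecules meet at the saddle point. To the electronic barrier are added the changes in zero-point energy and thermal enthalpy and the entropy term, which is minus the temperature times the change in entropy. This step has an electronic barrier of 66.7 kcal/mol; in free energy it stands at 74.2 kcal/mol: a correction of +7.5 kcal/mol. +10.1 kcal/mol is the entropy term by itself: where two molecules moved and turned freely, one unit does so at the saddle point, and the rest has become vibration. 75 steps counted for the class: a median correction of +9.0 kcal/mol, four in five between +7.4 kcal/mol and +11.2 kcal/mol; this step's correction lies inside that range. On a further step of the class add 9.0 kcal/mol to the electronic barrier and keep a margin of 2.2 kcal/mol: that held in at least four of five counted steps. 66.7 kcal/mol plus 9.0 kcal/mol makes 75.7 kcal/mol; computed: 74.2 kcal/mol; the gap, 1.5 kcal/mol, lies inside the margin.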